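How much does the barrier of this step depend on the level of calculation, and what do I allow for on a next step of its kind?

Let us begin with what the drawing shows at and next to the reacting atoms: `[H]/N=[C:3](/C)[C@@:7](C)(N)[CH2:2][OH:4]>>C[C:7](N)=[CH2:2].[H]/N=[C:3](/C)[OH:4]`. In the reactant `[H]/N=[C:3](/C)[C@@:7](C)(N)[CH2:2][OH:4]`, C7 bears a methyl group and an amino group, C3 bears a methyl group and a doubly bonded imine nitrogen with its hydrogen, and C2 is a methylene carbon bearing the hydroxyl oxygen O4. A carbon-oxygen bond forms, a carbon-carbon bond breaks, a carbon-oxygen bond breaks and a carbon-carbon single bond becomes a double bond: this pattern the step shares with the other members of its class, steps that start from one molecule, all from two public data sets, all recomputed alike. Membership goes by the changing bonds and by which of them share an atom, not by what else the molecule bears; the largest member has 10 non-hydrogen atoms.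

Now put those changes on the labelled atoms. O4 passes from C2 to C3: C2-O4 breaks and C3-O4 forms. C7-C3 breaks as well, and C7-C2 rises to a double bond. At the saddle point C3, C7, C2 and O4 form a ring of four atoms. The one reactant gives two molecules: `[CH2:2]=[C:7](C)N`, in which C7 now bears its amino and methyl groups on a carbon-carbon double bond to the methylene end C2, and `[H]/N=[C:3](/C)[OH:4]`, in which C3 now bears the hydroxyl group beside its methyl group and imine nitrogen.

Counted from the minimum at the reactant end of the path: electronic energies, gas phase, geometries from B3LYP-D3(BJ)/def2-SVP throughout. This step's barrier is 75.5 kcal/mol at B3LYP-D3(BJ)/def2-SVP and 79.7 kcal/mol at ωB97M-V/def2-TZVP: it moves by +4.2 kcal/mol. Among the 343 steps of its class computed alike the median move is +3.6 kcal/mol; between +0.9 kcal/mol and +6.6 kcal/mol lie eight of ten: this step lies inside that span. For a next step computed alike expect the barrier at ωB97M-V/def2-TZVP within 3.0 kcal/mol of its barrier at B3LYP-D3(BJ)/def2-SVP plus the class's median: in the class itself that held for eight of ten or more of the steps. Two distances for this step: 4.2 kcal/mol between its barriers at B3LYP-D3(BJ)/def2-SVP and at ωB97M-V/def2-TZVP as they stand, 0.6 kcal/mol once the median is added (79.1 kcal/mol): the latter is within the allowance. This step belongs to the 343 steps counted.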